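A: Start from the reactant, `C[CH2:1][C:8](C)(C[C:3](O)=[O:4])[OH:7]`. C8 is a carbon with four different neighbours: a methyl group, the ethyl group whose methylene is C1, the hydroxyl oxygen O7 with its hydrogen H7, and a methylene that links C8 to the carboxyl carbon C3.

B: And C3 bears a hydroxyl group of its own plus the carbonyl oxygen O4. What does the product look like?

A: `C[CH2:1][C:3](O)(C[C:8](C)=[O:7])[OH:4]`. The ethyl group now sits on C3, and the former H7 sits on O4, so C3 carries two hydroxyl groups. C8 keeps its methyl group and the linking methylene and has become a ketone carbon.

B: Then list the bonds. C1-C3 forms and O4-H7 forms. C8-C1 breaks and O7-H7 breaks.

A: In addition C8-O7 rises to a double bond and C3-O4 drops to a single bond. The reacting atoms close a ring of six atoms at the transition state: C8, C1, C3, O4, H7, O7.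

B: My questions, then. Where on the path does the transition state lie? How do the two bonds to H7 change relative to each other? How high is the barrier for moving an ethyl group this way?

A: Two conventions to begin with. On the bonding measures, the charges are IAO charges and the bond orders are of Wiberg's kind, in the IAO basis. On the energetics, energies are given in electronic energy at B3LYP-D3(BJ)/def2-SVP in the gas phase, unless something else is named, and a barrier is counted from the minimum at the reactant end of the path.

B: Take the hydrogen. It has to leave O7 and arrive at O4.

A: Along the path O7-H7 and O4-H7 change together.

B: Then show me a point where H7 stands between the two oxygens, and tell me where C1 is between its two carbons there.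

A: In the calculation, at 49% of the stretch of the path in which the bonds change the electronic energy at B3LYP-D3(BJ)/def2-SVP in the gas phase is 70.0 kcal/mol above the minimum at the reactant end of the path, with C1-C3 at 2.29 Å (bond order 0.25), O4-H7 at 1.22 Å (0.41), C8-C1 at 2.25 Å (0.42), O7-H7 at 1.21 Å (0.45).

B: Where is the saddle point from there?

A: The optimised path says that the transition state lies at 53% of the stretch of the path in which the bonds change.

B: And its height?

A: The migration has a barrier in electronic energy above the minimum at the reactant end of the path at B3LYP-D3(BJ)/def2-SVP in the gas phase that comes to 71.3 kcal/mol.

B: Is there a second evaluation on the same geometries?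

A: Yes, the single-point refinement yields a barrier in electronic energy above the minimum at the reactant end of the path at ωB97M-V/def2-TZVP//B3LYP-D3(BJ)/def2-SVP in the gas phase that comes to 78.3 kcal/mol.

B: Now the product end. What I want to look at there is the distance of C1 from its new partner C3, and what is left between H7 and O7.

A: Close to the end of the stretch, at 98% of the stretch of the path in which the bonds change the electronic energy at B3LYP-D3(BJ)/def2-SVP in the gas phase is 39.5 kcal/mol above the minimum at the reactant end of the path, with C1-C3 at 1.81 Å (bond order 0.84), O4-H7 at 0.98 Å (0.75), C8-C1 at 2.53 Å (0.02), O7-H7 at 1.68 Å (0.11).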